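I start where the forecaster started. It could see the structures, the bonds that change, the level, the medium and what was asked. It could not see one number of the calculation. I look at the same drawings and commit to what they show.

Partner A is `C[C:7](=[C:2]=O)C(C)C`, which bears C2 and C7, and partner B is `[O:4]=[CH:3]CF`, which bears C3 and O4. C7 carries a methyl group and an isopropyl group, and it is double-bonded to C2. C2 also has a double bond to its own oxygen. C3 carries a hydrogen and the fluoromethyl group, and it is double-bonded to O4. Two bonds form: C7-C3 and C2-O4. C7-C2 and C3-O4 each drop to a single bond. The drawn product holds a four-membered ring. C2 keeps its own oxygen as a carbonyl in that product.

That is all the drawings give me. Now the reasoning that was built on them.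

The forecaster reasoned that O4 would be the nucleophilic end of the pair. It reasoned that C2 would be the strongly electrophilic end. The forecaster expected C2-O4 to run ahead at the saddle point and C7-C3 to trail. It thought the isopropyl group on C7 would stand in the way of C3, and that this would stretch C7-C3 at the saddle point. The forecaster reasoned that the fluoromethyl group would pull density away from the carbonyl. That pull should make C3 more electrophilic, and it should also weaken O4 as a donor. The forecaster judged that the oxygen attack would count for more, so the group should add to the barrier. It expected the groups on C7 to add a little more. The forecaster argued that this kind of closure would be thermally accessible yet hard going. It reasoned that the cost of joining two molecules would weigh on the free energy counted from the weakly bound complex. From all this it guessed one figure for the barrier. It guessed one length for C2-O4 and one for C7-C3. The forecaster concluded that averaging a leading bond with a lagging one would make the transition state central.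

Now I turn to the calculation, one item at a time.

The optimised saddle point has a single imaginary frequency of 509i cm-1. Of the stretching of the two forming bonds in the imaginary mode, C7-C3 makes up 30%. Of the stretching of the two forming bonds in the imaginary mode, C2-O4 makes up 70%.

I take the carbon-carbon bond next. The target for this bond is C7-C3 at 1.56 Å at the product end of the path. The optimised structure has C7-C3 at 2.16 Å at the transition state. The forecast of 2.30 Å for C7-C3 is 0.14 Å longer than the calculated value and counts as a hit.

On to the oxygen side, whose target is C2-O4 at 1.37 Å at the product end of the path. The saddle geometry carries C2-O4 at 2.00 Å at the transition state. The forecast of 1.75 Å for C2-O4 is 0.25 Å shorter than the calculated value.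

Lengths are done. Bond orders and charges are my next tools. Charges are IAO charges and bond orders are Wiberg bond orders in the IAO basis, at B3LYP-D3(BJ)/def2-SVP. The two forming bonds stand at C7-C3 with a bond order of 0.37 at the transition state and C2-O4 with a bond order of 0.30. The other pair of changing bonds shows C7-C2 with a bond order of 1.30 and C3-O4 with a bond order of 1.40.

I write the charges down atom by atom. The calculation has 0.40 e on C2 at the reactant end of the path and 0.47 e on C2 at the transition state. The atom across from it has -0.37 e on O4 at the reactant end of the path and -0.49 e on O4 at the transition state. The carbon pair starts with -0.19 e on C7 at the reactant end of the path and 0.26 e on C3. At the saddle point that pair has -0.12 e on C7 at the transition state and 0.20 e on C3.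

How far have the bonds come? C7-C3 has covered 38% of the way to its product bond order. C2-O4 has covered 28% of the way to its product bond order. The forecast that C2-O4 would run ahead does not hold: by bond order, C7-C3 leads. The two forming bonds have made 33% of their change in bond order on average. The blind forecast that the transition state would be central does not hold: the transition state is early.

Energies come last, and I fix the convention before I touch one. Barriers are counted from the complex of the two partners; unless something else is named they are given in free energy (harmonic, 1 M), in the gas phase, at ωB97X-D/def2-TZVP//B3LYP-D3(BJ)/def2-SVP.

I split the climb by partner. The electronic distortion energy of partner A at B3LYP-D3(BJ)/def2-SVP in the gas phase, 20.2 kcal/mol, is larger than that of partner B, 9.6 kcal/mol.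

The path ends with a reaction energy in free energy (harmonic, 1 M) between the minima at the two ends of the path at ωB97X-D/def2-TZVP//B3LYP-D3(BJ)/def2-SVP in the gas phase that comes to -25.3 kcal/mol.

Now the height of the step, method by method. With the saddle point and the minima on both sides kept as optimised at B3LYP-D3(BJ)/def2-SVP, the barrier in free energy (harmonic, 1 M) above the complex of the two partners in the gas phase comes to 29.8 kcal/mol at B3LYP-D3(BJ)/def2-SVP, 31.3 kcal/mol at B3LYP-D3(BJ)/def2-TZVP, 27.1 kcal/mol at PBE0-D3(BJ)/def2-SVP, 31.9 kcal/mol at ωB97X-D/def2-SVP and 33.3 kcal/mol at ωB97X-D/def2-TZVP. The blind forecast of 33.0 kcal/mol for the barrier in free energy (harmonic, 1 M) above the complex of the two partners at ωB97X-D/def2-TZVP//B3LYP-D3(BJ)/def2-SVP in the gas phase lies 0.3 kcal/mol under the calculated value and counts as a hit.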